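We start at the reactant end of the path, with the whole step on the board: `C/[N+:3]([CH2-:2])=[CH:8]/C.C[C:7]#[C:1]C1OCCO1>>C[N:3]1[CH2:2][C:7](C)=[C:1](C2OCCO2)[C@@H:8]1C`. As drawn, from left to right, this step is a 1,3-dipolar cycloaddition of an azomethine ylide to an alkyne. Let us read the left side slowly. In `C/[N+:3]([CH2-:2])=[CH:8]/C`, N3 carries the positive charge and a methyl group, C2 is a methylene end with the negative charge, and C8 is joined to N3 by a double bond and bears a methyl group of its own. In `C[C:7]#[C:1]C1OCCO1`, C7 and C1 share a triple bond; C7 bears a methyl group, and C1 bears a five-membered ring that holds two oxygens and three carbons. So the ylide offers two carbon ends, C2 and C8, with N3 between them, and the alkyne offers C7 and C1.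

On the right side, `C[N:3]1[CH2:2][C:7](C)=[C:1](C2OCCO2)[C@@H:8]1C`, C2 is bonded to C7 and C8 is bonded to C1. Two bonds form, C8-C1 and C2-C7. The five atoms N3, C2, C7, C1 and C8 make up a five-membered ring in that structure, which still carries the methyl groups on C7 and C8 and the methyl group on N3. C8-N3 drops to a single bond, and C1-C7 is drawn double on the right side.

To follow all this we need two conventions on the board. Here the level is B3LYP-D3(BJ)/def2-SVP in the gas phase, energies are told in electronic energy and a barrier is measured from the complex of the two partners, save where something else is named. For the bonds, by bond order is meant the Wiberg bond order in the IAO basis.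

We look at the gap between C8 and C1 and the gap between C2 and C7. 1% into the stretch of the path in which the bonds change, the electronic energy at B3LYP-D3(BJ)/def2-SVP in the gas phase stands at 3.1 kcal/mol above the complex of the two partners; C8-C1 is 2.78 Å long (bond order 0.06), C2-C7 is 2.85 Å long (0.07).

Where on this path does the transition state lie? 30% of the stretch of the path in which the bonds change lies before the transition state.

How high does it stand? The calculation gives a barrier that comes to 5.8 kcal/mol above the complex of the two partners, in electronic energy at B3LYP-D3(BJ)/def2-SVP in the gas phase. Beside it stands a barrier that comes to 6.9 kcal/mol above the complex of the two partners, in electronic energy at ωB97M-V/def2-TZVP//B3LYP-D3(BJ)/def2-SVP in the gas phase.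

How far have the bond changes come there? Judged by how far the bond changes have come at the transition state, 21% on average (under 40% early, over 60% late), the transition state is early; the per cent of the stretch says where it lies on the way, which is another measure.

Beyond the transition state we return to the same four atoms, C8, C1, C2 and C7. 77% into the stretch of the path in which the bonds change, the electronic energy at B3LYP-D3(BJ)/def2-SVP in the gas phase stands at 27.4 kcal/mol below the complex of the two partners; C8-C1 is 1.89 Å long (bond order 0.77), C2-C7 is 1.81 Å long (0.83). The point at 77% of that stretch is not the path's end: its energy stands 49.2 kcal/mol above the minimum at the product end of the path. The path has a -76.6 kcal/mol reaction energy between the minima at the two ends of the path, in electronic energy at B3LYP-D3(BJ)/def2-SVP in the gas phase.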